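The bonds to be made and broken, atom by atom, stand in the drawing: `C[Si](C)(C)[C:10](=[O:9])[CH:1]=[C:6]=[O:2].CO[C:3]#[CH:5]>>CO[c:3]1[o:9][c:10]([Si](C)(C)C)[cH:1][c:6](=[O:2])[cH:5]1`. As drawn, from left to right, this step is a [4+2] cycloaddition of an alpha-oxoketene with an alkyne to a 4H-pyran-4-one. What do you have on the left? One molecule is the alpha-oxoketene: C6 is double-bonded to O2 and to C1, C1 carries one hydrogen and is joined to C10, and C10 is a carbonyl carbon with O9 as its oxygen and a trimethylsilyl group as its other substituent. The other is the alkyne, with C3 triple-bonded to C5; C3 bears a methoxy group and C5 a hydrogen. And on the right? One molecule, the pyranone, a six-membered ring of O9, C3, C5, C6, C1 and C10, with O2 as the carbonyl oxygen on C6. Which bonds are new? You get two, O9-C3 and C6-C5. Which are gone? None: no pair of bonded atoms comes apart, and the remaining changes are changes of drawn bond type. O9-C10 drops to a single bond, C1-C6 drops to a single bond, C10-C1 rises to a double bond, and the triple bond C3-C5 becomes a double bond. In the product the methoxy group stands on C3, on one side of the ring oxygen O9, and the trimethylsilyl group stands on C10, on its other side. Reaction energies are differences between the separate, relaxed molecules of the two sides; the geometries come from B3LYP-D3(BJ)/def2-SVP and stay the same at both levels; the energies are electronic, in the gas phase. From B3LYP-D3(BJ)/def2-SVP to ωB97M-V/def2-TZVP this step's reaction energy goes from -79.0 kcal/mol to -74.7 kcal/mol: a shift of +4.3 kcal/mol. Over 277 counted steps of this class, the shift has a median of +6.0 kcal/mol, eight of ten from +4.5 kcal/mol to +7.2 kcal/mol; this step is among those counted and lies under that span. Given a further step of the class, its reaction energy at B3LYP-D3(BJ)/def2-SVP plus 6.0 kcal/mol stands for the one at ωB97M-V/def2-TZVP; the margin is 1.5 kcal/mol (how far the span above reaches from its median); the margin is on the shift between the two levels alone, not on how accurate either level is. This step by the rule: -79.0 kcal/mol plus 6.0 kcal/mol comes to -73.0 kcal/mol; the value computed at ωB97M-V/def2-TZVP is -74.7 kcal/mol; the difference, 1.7 kcal/mol, is outside the margin.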